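`C1CCC([C@:2]2([N+:3](=[O:6])[O-:4])CCC[CH2:8]2)C1`

Student: Which groups sit at the reacting atoms of this step, and which bonds change?

Tutor: Read the groups off the drawing: C2 carries the nitro group and a cyclopentyl group, and its ring neighbour C8 carries H8 in `C1CCC([C@:2]2([N+:3](=[O:6])[O-:4])CCC[CH2:8]2)C1>>[O:6]=[N:3][OH:4].C1CCC([C:2]2=[CH:8]CCC2)C1`.

The step drawn here, read from left to right, is a five-centre loss of nitrous acid from a nitroalkane.

The reactant holds two five-membered carbon rings joined by a single bond. One ring contains both C2 and C8. C2 has no hydrogen: its four bonds go to N3, to C8, to its other ring neighbour and to the second ring. C8 is a methylene carbon, with H8 and one further hydrogen. In the nitro group, N3 has a formal positive charge and a double bond to O6, and O4 bears a formal negative charge. The right-hand side shows two neutral molecules. One is nitrous acid, in which O4 bears the former H8 and links to N3, with O6 double-bonded to N3. The other is a cyclopentene whose double bond has the second ring on C2 and one hydrogen on C8. H8 passes from C8 to O4: H8-C8 breaks and H8-O4 forms. C2-N3 breaks, and C8-C2 rises to a double bond.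

Each reaction energy is taken between the separate, relaxed molecules of the two sides; only the level of the energy changes: the geometries are those of B3LYP-D3(BJ)/def2-SVP; the comparison is of electronic energies in the gas phase.

From B3LYP/def2-SVP to B3LYP-D3(BJ)/def2-SVP this step's reaction energy goes from 18.6 kcal/mol to 25.9 kcal/mol: a shift of +7.3 kcal/mol.

Within the class, over 66 counted steps, the same change of level shifts the reaction energy by +4.7 kcal/mol in the median, by +3.8 kcal/mol to +6.8 kcal/mol in eight of ten; this step, one of those counted, lies over that span.

For a further step of this class, the estimate of the reaction energy at B3LYP-D3(BJ)/def2-SVP is the value at B3LYP/def2-SVP plus 4.7 kcal/mol, with a margin of 2.1 kcal/mol, as far as that span reaches from the median; that margin is on the change of level alone.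

This step by the rule: 18.6 kcal/mol plus 4.7 kcal/mol comes to 23.3 kcal/mol, where B3LYP-D3(BJ)/def2-SVP gives 25.9 kcal/mol, 2.6 kcal/mol away, outside the margin.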